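The azide `N#CC[N:5]=[N+:7]=[N-:2]` carries its three nitrogen atoms in a row: N5 is bonded to a methylene group, N7 sits in the middle with a formal positive charge, and N2 ends the chain with a formal negative charge. The methylene group on N5 bears a cyano group on its other side. The second molecule, `[CH:6]#[CH:8]`, is the plain alkyne, with one hydrogen atom on C6 and one on C8 and a triple bond between the two carbon atoms. The whole step reads `N#CC[N:5]=[N+:7]=[N-:2].[CH:6]#[CH:8]>>N#CC[n:5]1[n:7][n:2][cH:8][cH:6]1`.

Two new bonds join the molecules. N5-C6 forms at the substituted end of the azide, and N2-C8 forms at its free end. N7 stays between N5 and N2, and C6 stays bonded to C8, so a ring closes. In the product `N#CC[n:5]1[cH:6][cH:8][n:2][n:7]1` the cyanomethyl group still stands on N5, while C6 and C8 each keep their hydrogen atom. At the saddle point the reacting atoms N5, N7, N2, C8 and C6 form a ring of five atoms.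

The saddle point and the minima on both sides of it were optimised at B3LYP-D3(BJ)/def2-SVP in the gas phase; each further level enters as a single point on those geometries. How high is the barrier of this step, and by how much does the number move when only the level changes? An energy needs a convention, stated once: barriers are counted from the separated molecules; unless something else is named they are given in electronic energy, in the gas phase, at B3LYP-D3(BJ)/def2-SVP.

At the geometry's own level the calculation gives a barrier of 12.8 kcal/mol in electronic energy above the separated molecules at B3LYP-D3(BJ)/def2-SVP in the gas phase. With the next functional it gives a barrier of 12.5 kcal/mol in electronic energy above the separated molecules at PBE0-D3(BJ)/def2-SVP//B3LYP-D3(BJ)/def2-SVP in the gas phase. The third functional gives a barrier of 18.0 kcal/mol in electronic energy above the separated molecules at M06-2X/def2-SVP//B3LYP-D3(BJ)/def2-SVP in the gas phase. The fourth functional was used with two basis sets; with the basis set of the optimisation the calculation gives a barrier of 16.7 kcal/mol in electronic energy above the separated molecules at ωB97X-D/def2-SVP//B3LYP-D3(BJ)/def2-SVP in the gas phase. With the other basis set it gives a barrier of 18.4 kcal/mol in electronic energy above the separated molecules at ωB97X-D/6-311+G(d,p)//B3LYP-D3(BJ)/def2-SVP in the gas phase.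

What does each level give for the energy of the whole reaction? The geometry's own level gives a reaction energy of -75.6 kcal/mol in electronic energy between the separate, relaxed molecules of the two sides at B3LYP-D3(BJ)/def2-SVP in the gas phase. Next comes a reaction energy of -85.3 kcal/mol in electronic energy between the separate, relaxed molecules of the two sides at PBE0-D3(BJ)/def2-SVP//B3LYP-D3(BJ)/def2-SVP in the gas phase. The third functional gives a reaction energy of -79.0 kcal/mol in electronic energy between the separate, relaxed molecules of the two sides at M06-2X/def2-SVP//B3LYP-D3(BJ)/def2-SVP in the gas phase. For the fourth functional the calculation gives a reaction energy of -82.1 kcal/mol in electronic energy between the separate, relaxed molecules of the two sides at ωB97X-D/def2-SVP//B3LYP-D3(BJ)/def2-SVP in the gas phase. Its second basis set gives a reaction energy of -75.9 kcal/mol in electronic energy between the separate, relaxed molecules of the two sides at ωB97X-D/6-311+G(d,p)//B3LYP-D3(BJ)/def2-SVP in the gas phase.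

There remain the shifts of the barrier against the geometry's own level, in the same order. Going from B3LYP-D3(BJ)/def2-SVP to PBE0-D3(BJ)/def2-SVP//B3LYP-D3(BJ)/def2-SVP, in electronic energy in the gas phase, moves the barrier, counted from the separated molecules, by 0.3 kcal/mol, which counts as about the same. Going from B3LYP-D3(BJ)/def2-SVP to M06-2X/def2-SVP//B3LYP-D3(BJ)/def2-SVP, in electronic energy in the gas phase, raises the barrier, counted from the separated molecules, by 5.2 kcal/mol. Going from B3LYP-D3(BJ)/def2-SVP to ωB97X-D/def2-SVP//B3LYP-D3(BJ)/def2-SVP, in electronic energy in the gas phase, raises the barrier, counted from the separated molecules, by 3.9 kcal/mol. Going from B3LYP-D3(BJ)/def2-SVP to ωB97X-D/6-311+G(d,p)//B3LYP-D3(BJ)/def2-SVP, in electronic energy in the gas phase, raises the barrier, counted from the separated molecules, by 5.5 kcal/mol.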